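Take the drawing and walk along it with me: `C(NC(C)(C)C)(=O)[O:3][C@@H:4]([C:5]([NH:2][c:6]1[cH:8]nc2ccccc2c1)=[O:1])Cc1ccccc1`. You start at the tert-butyl group, pass through its nitrogen to the carbamate carbonyl, and step on to O3, which is bonded to C4. C4 carries a benzyl group and C5, and C5 holds O1 and N2. What happens at N2? The step is a rotation about the bond from carbon to nitrogen in an N-aryl amide. Besides C5, N2 holds H2 and C6 of a quinoline ring, and C8 is the ring neighbour of C6. The source of the coordinates and energies is the neural network potential OrbMol v2. Before you read its results, hear a forecast.

The forecaster saw the structures, the kind of step and a remark on the starting form, and no number. It took the start for an ordinary secondary amide, favoured with the ring syn to O1, where ring and amide could lie coplanar with a weak ring-hydrogen contact to O1, and with H2 tucked against O3. It reasoned that rotation would break the overlap of the nitrogen lone pair with the carbonyl, and that the electron-poor quinoline, already competing for that pair, would keep the barrier below that of a simple alkyl amide. Against this it set the loss of the H2 contact on the way up and the electron-withdrawing oxygen on C4, which would demand more donation from nitrogen and push the barrier up a little. For the finish it pictured the aryl ring beside the substituted C4, turned out of the amide plane, with the contact between H2 and O3 gone and no better arrangement of the oxygen lone pairs, and it placed that form above the start. At the saddle point it pictured C5-N2 losing its partial double character, with the nitrogen pyramidalised.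

What did the calculation find? Counting starts at the first minimum, in gas-phase electronic energy. The step carries a barrier of 17.4 kcal/mol. The barrier rests on one initial conformer. The end lies 1.1 kcal/mol above the start, which leaves 16.3 kcal/mol for the reverse step. The forecast of 17.0 kcal/mol for the barrier proved 0.4 kcal/mol too low. For end minus start the forecast was 5.0 kcal/mol, 3.9 kcal/mol too high.

How many routes did the calculation follow? Just one of the two ways over the top was calculated. Along that route, at the outset C6 stands on the side of O1, and at the finish H2 does. At the top the torsion angle O1-C5-N2-C6 comes to -64°; it is about -10° at the outset and about -175° at the finish. At the outset the torsion O1-C5-N2-H2 is about -170°, at the top 65°, at the finish about 5°. At the top C6 and H2 straddle the carbonyl plane and lean toward O1.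

And the bond itself? At the outset C5-N2 is 1.36 Å, at the top 1.45 Å, at the finish 1.37 Å. On the axis at the saddle point the forecaster named 1.44 Å, which is 0.01 Å too short. The sum of the three bond angles at N2 is 357° at the outset, about 340° at the top and 360° at the finish. C5-O1 runs from 1.21 Å at the outset to 1.20 Å at the top and to 1.22 Å at the finish, while C5-C4 keeps the value 1.53 Å from start to end.

What became of the contact the forecaster drew at O3? The contact H2···O3 moves from 2.2 Å at the outset to 3.4 Å at the top and to 3.8 Å at the finish. Does the quinoline ring stay still? The group joined through N2-C6 turns as well, and the twist about N2-C6 (zero when flat) moves from about 30° through about 55° at the top to about 65°. What stands behind all these figures? OrbMol v2 imitates ωB97M-V/def2-TZVPD.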